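`C[C@H:9]1[C:1](=O)[CH:5]=[C:4]1c1ccc(C(F)(F)F)cc1`

C1-C9 is the one bond drawn as breaking in `C[C@H:9]1[C:1](=O)[CH:5]=[C:4]1c1ccc(C(F)(F)F)cc1>>C/[CH:9]=[C:4](\c1ccc(C(F)(F)F)cc1)[CH:5]=[C:1]=O`, and no atom pair that stands apart in the reactant ends up bonded. Among the bonds that remain, C1-C5 rises to a double bond, C4-C9 rises to a double bond, and C5-C4 drops to a single bond.

Where do the groups sit in this change? The reactant holds a four-membered ring. C1 carries the carbonyl oxygen, C9 carries the methyl group, and C4 carries the benzene ring with its trifluoromethyl group. In the product all of these stay on their atoms, and the chain runs from C9 through C4 and C5 to C1.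

What class of step does this make?

As drawn, from left to right, this step is an electrocyclic ring opening of a cyclobutenone to a vinylketene.

How high, then, is the barrier? One saddle point can be quoted as several different numbers, all correct. What does this one come to in the reference convention, what do other methods make of the same structures, and what happens when a continuum surrounds the molecule? Each figure needs its convention stated. Throughout, the level is ωB97M-V/def2-TZVP//B3LYP-D3(BJ)/def2-SVP in the gas phase and the energies are given in electronic energy, unless something else is named; a barrier is counted from the reactant at its lowest located minimum. In the calculation, the step faces a 27.8 kcal/mol barrier in electronic energy above the reactant at its lowest located minimum at ωB97M-V/def2-TZVP//B3LYP-D3(BJ)/def2-SVP in the gas phase.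

What becomes of that figure when only the method changes? Computed side by side, keeping the structures of the saddle point and of the minima on both sides as B3LYP-D3(BJ)/def2-SVP gave them, the barrier in electronic energy above the reactant at its lowest located minimum in the gas phase is 25.0 kcal/mol at B3LYP-D3(BJ)/def2-SVP, 23.7 kcal/mol at B3LYP-D3(BJ)/def2-TZVP, 26.2 kcal/mol at PBE0-D3(BJ)/def2-TZVP, 28.9 kcal/mol at ωB97X-D/6-311+G(d,p) and 27.8 kcal/mol at ωB97M-V/def2-TZVP.

How large is each departure from the method that produced the geometries? Going through the methods in turn, set against B3LYP-D3(BJ)/def2-SVP, B3LYP-D3(BJ)/def2-TZVP//B3LYP-D3(BJ)/def2-SVP lowers the barrier, counted from the reactant at its lowest located minimum, by 1.3 kcal/mol, both in electronic energy in the gas phase. In the same way, set against B3LYP-D3(BJ)/def2-SVP, PBE0-D3(BJ)/def2-TZVP//B3LYP-D3(BJ)/def2-SVP raises the barrier, counted from the reactant at its lowest located minimum, by 1.2 kcal/mol, both in electronic energy in the gas phase. Likewise, set against B3LYP-D3(BJ)/def2-SVP, ωB97X-D/6-311+G(d,p)//B3LYP-D3(BJ)/def2-SVP raises the barrier, counted from the reactant at its lowest located minimum, by 3.9 kcal/mol, both in electronic energy in the gas phase.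

What does a surrounding continuum do to the barrier? Two solvents and two continuum models make four cases. For the first solvent, going from the gas phase to a conductor-like polarizable continuum model of acetonitrile at B3LYP-D3(BJ)/def2-SVP, in electronic energy, raises the barrier, counted from the reactant at its lowest located minimum, by 2.1 kcal/mol, and going from the gas phase to the SMD (solvation model based on density) continuum model of acetonitrile at B3LYP-D3(BJ)/def2-SVP, in electronic energy, raises the barrier, counted from the reactant at its lowest located minimum, by 2.4 kcal/mol. For the second solvent, going from the gas phase to a conductor-like polarizable continuum model of toluene at B3LYP-D3(BJ)/def2-SVP, in electronic energy, raises the barrier, counted from the reactant at its lowest located minimum, by 1.1 kcal/mol, and going from the gas phase to the SMD (solvation model based on density) continuum model of toluene at B3LYP-D3(BJ)/def2-SVP, in electronic energy, raises the barrier, counted from the reactant at its lowest located minimum, by 1.5 kcal/mol.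

Where does the step lead?

The step has a reaction energy of 1.5 kcal/mol in electronic energy between the minima at the two ends of the path at B3LYP-D3(BJ)/def2-SVP in the gas phase.

It also has a reaction energy of 2.3 kcal/mol in electronic energy between the minima at the two ends of the path at ωB97M-V/def2-TZVP//B3LYP-D3(BJ)/def2-SVP in the gas phase.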